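Question: which bonds have to be made and broken in the step `O=C1CC[N+:1](=[CH2:5])[N-:4]1.C[Si](C)(C)[C:8]#[CH:7]>>C[Si](C)(C)[C:8]1=[CH:7][N:4]2C(=O)CC[N:1]2[CH2:5]1`, and what stands at the atoms that react?

The step drawn here, read from left to right, is a 1,3-dipolar cycloaddition of an azomethine imine to an alkyne.

Answer: two bonds have to be made, C5-C8 and N4-C7, and none breaks. C5-N1 drops to a single bond, and C8-C7 drops to a double bond. The azomethine imine is a five-membered ring of N1, N4, a carbonyl carbon and two methylene carbons. N1 carries the formal positive charge and a double bond to C5, an exocyclic carbon with two hydrogens. N4 carries the formal negative charge and is bonded to the carbonyl carbon. The alkyne has one hydrogen on its terminal carbon C7 and a trimethylsilyl group on C8. The product carries no formal charges. It holds a new five-membered ring of N1, C5, C8, C7 and N4, fused to the original ring along the nitrogen-nitrogen bond.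

The barriers told here are electronic energies, all at B3LYP-D3(BJ)/def2-SVP; every barrier is taken from the separated molecules; no structure was relaxed in a solvent model: each such model acts on the gas-phase geometries as they are. From the gas phase to a conductor-like polarizable continuum model of toluene this step's barrier goes from 3.6 kcal/mol to 6.5 kcal/mol; that makes a shift of +2.9 kcal/mol. In the class as counted, 187 steps, a median shift of +1.7 kcal/mol is found, and a span of +1.0 kcal/mol to +3.0 kcal/mol for eight of ten; this step, itself counted, lies within that span. Turning to a further step of this class, the class's rule gives that step's barrier in the conductor-like model of toluene as the one in the gas phase plus 1.7 kcal/mol; the margin that goes with the estimate is 1.3 kcal/mol (so far does the span reach from its median); such a margin leaves the continuum model's own error aside; with 1.3 kcal/mol of margin on 1.7 kcal/mol, eight cases of ten share the sign of the shift, while its size runs from +1.0 kcal/mol to +3.0 kcal/mol. With this step's own numbers the rule reads 3.6 kcal/mol plus 1.7 kcal/mol, or 5.3 kcal/mol; the barrier computed in the conductor-like model of toluene is 6.5 kcal/mol; the two lie 1.2 kcal/mol apart, inside the margin; with nothing added the gap would be 2.9 kcal/mol.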